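`C/[N:7]=[CH:8]/[O:3][CH:6]=O>>C[N:7]([CH:8]=[O:3])[CH:6]=O`

`C/[N:7]=[CH:8]/[O:3][C:6](=O)C(F)F>>C[N:7]([CH:8]=[O:3])[C:6](=O)C(F)F`

As drawn, from left to right, either reaction is a Mumm rearrangement.

The core is the same in the hydrogen member and the difluoromethyl member: a methyl group on N7, a double bond from N7 to C8, a hydrogen on C8, and O3 linking C8 to the carbonyl carbon C6. Each reactant starts with its acyl group on oxygen and each product has it on nitrogen. N7-C6 forms and O3-C6 breaks. C8-O3 rises to a double bond and C8-N7 drops to a single bond. The one group that differs sits directly on C6, the atom that gains the bond to N7 and loses the bond to O3: a hydrogen in the hydrogen member, a difluoromethyl group in the difluoromethyl member. Each product is an imide, with N7 carrying the methyl group, the formyl carbon C8 and the acyl carbon C6. The hydrogen member ends with two formyl groups on N7, the difluoromethyl member with one formyl and one difluoroacetyl group.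

The barriers are given in electronic energy, all of them at B3LYP-D3(BJ)/def2-SVP; for either member a barrier is the height above the reactant at its lowest located minimum; one set of geometries, from the gas phase, serves both media; at 1.0 kcal/mol or less a gap counts as too close to call.

In the gas phase the calculation gives 22.8 kcal/mol for the hydrogen member and 14.9 kcal/mol for the difluoromethyl member; the difluoromethyl member's is the lower by 7.9 kcal/mol.

In a conductor-like polarizable continuum model of toluene, the hydrogen member has a barrier of 21.9 kcal/mol and the difluoromethyl member one of 14.5 kcal/mol, a gap of 7.4 kcal/mol with the difluoromethyl member as the lower.

Going from the gas phase to the conductor-like model of toluene, the barrier of the hydrogen member moves by -0.9 kcal/mol, that of the difluoromethyl member by -0.4 kcal/mol; taken as the difluoromethyl member's barrier less the hydrogen member's, the gap is -7.9 kcal/mol in the gas phase and -7.4 kcal/mol in the conductor-like model of toluene, a move of 0.5 kcal/mol.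

Among 136 counted pairs that 109 reactions of the class form, the sizes of the moves have these medians: 0.3 kcal/mol for a barrier, 0.3 kcal/mol for a gap; for eight of ten gaps the move is 0.5 kcal/mol or less; the order that is called in the gas phase, in 70 pairs, stands in the conductor-like model of toluene in 61, is turned round in none and is too close to call in 9; this pair is among those counted.

Where a further pair of the class comes in, the gap in the gas phase stands for the gap in the conductor-like model of toluene, give or take 0.5 kcal/mol in eight cases of ten; a single barrier moves no further here than a gap: 0.3 kcal/mol in the median against 0.3 kcal/mol; these numbers leave aside how near the continuum model comes to the truth.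

The gap of this pair moves by 0.5 kcal/mol, which lies within the 0.5 kcal/mol that covers eight cases of ten; the difluoromethyl member has the lower barrier in the gas phase and in the conductor-like model of toluene alike: the order holds.

How often such an estimate holds was counted on some computed cases of the class; for further cases it may hold less often.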